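`C[BH-:6](C)[N+:4](C(F)(F)F)=[CH2:5]`

A: Start with what sits on the reacting atoms. B6 carries two methyl groups, H6 and a formal negative charge. N4 carries the trifluoromethyl group and a formal positive charge, and it is joined to B6 and double bonded to the methylene end C5.

B: Then write out the step.

A: `C[BH-:6](C)[N+:4](C(F)(F)F)=[CH2:5]>>C[B:6](C)[N:4](C(F)(F)F)[CH3:5]`. H6-C5 forms, B6-H6 breaks, and C5-N4 drops to a single bond. As drawn, from left to right, this step is a hydride shift from boron to carbon in the Lewis adduct of a borane and an imine. The step starts from the Lewis adduct of the borane and the imine, and the B-N bond stays; this calculation treats that adduct alone, in the gas phase.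

B: What would one expect from those structures alone?

A: The forecaster judged B6 a good hydride donor and C5 a very strong acceptor. It reasoned that the trifluoromethyl group would make C5 even more electrophilic. The forecaster argued that charge separation would vanish in the product, that H6-C5 would replace a weaker B6-H6 bond, and that these gains would make the reaction energy strongly negative.

B: And the climb?

A: The forecaster pictured a four-center passage for H6, and it judged that geometry a cost. It reasoned that donor and acceptor would offset part of that cost.

B: How high is the saddle point, then?

A: Barriers are counted from the reactant at its lowest located minimum; unless something else is named they are given in electronic energy, in the gas phase, at ωB97M-V/def2-TZVP//B3LYP-D3(BJ)/def2-SVP. The calculation gives a 17.8 kcal/mol barrier in electronic energy above the reactant at its lowest located minimum at ωB97M-V/def2-TZVP//B3LYP-D3(BJ)/def2-SVP in the gas phase. The blind forecast of 12.0 kcal/mol for the barrier in electronic energy above the reactant at its lowest located minimum at ωB97M-V/def2-TZVP//B3LYP-D3(BJ)/def2-SVP in the gas phase lies 5.8 kcal/mol under the calculated value.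

B: Take the next correction.

A: The first correction yields a 16.5 kcal/mol barrier in electronic energy with zero-point energy above the reactant at its lowest located minimum at ωB97M-V/def2-TZVP//B3LYP-D3(BJ)/def2-SVP in the gas phase.

B: What exactly is the enthalpy of activation?

A: It is the heat content of the saddle point minus that of the reactant. Next comes a 16.4 kcal/mol barrier in enthalpy above the reactant at its lowest located minimum at ωB97M-V/def2-TZVP//B3LYP-D3(BJ)/def2-SVP in the gas phase.

B: And free energy?

A: The harmonic treatment yields a 16.8 kcal/mol barrier in free energy (harmonic, 1 atm) above the reactant at its lowest located minimum at ωB97M-V/def2-TZVP//B3LYP-D3(BJ)/def2-SVP in the gas phase. Treating the low modes after Grimme yields a 16.5 kcal/mol barrier in free energy (low modes after Grimme, 1 atm) above the reactant at its lowest located minimum at ωB97M-V/def2-TZVP//B3LYP-D3(BJ)/def2-SVP in the gas phase.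

B: Now change the standard state.

A: The calculation then has a 16.8 kcal/mol barrier in free energy (harmonic, 1 M) above the reactant at its lowest located minimum at ωB97M-V/def2-TZVP//B3LYP-D3(BJ)/def2-SVP in the gas phase, and beside it a 16.5 kcal/mol barrier in free energy (low modes after Grimme, 1 M) above the reactant at its lowest located minimum at ωB97M-V/def2-TZVP//B3LYP-D3(BJ)/def2-SVP in the gas phase.

B: Is there a second place to count from?

A: The minimum at the reactant end of the path is a starting point of its own. From it the climb comes out as a 17.4 kcal/mol barrier in electronic energy above the minimum at the reactant end of the path at ωB97M-V/def2-TZVP//B3LYP-D3(BJ)/def2-SVP in the gas phase.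

B: Where does the step lead?

A: The path ends with a -48.4 kcal/mol reaction energy in electronic energy between the minima at the two ends of the path at ωB97M-V/def2-TZVP//B3LYP-D3(BJ)/def2-SVP in the gas phase. The same path also gives a -48.1 kcal/mol reaction energy in electronic energy between the minima at the two ends of the path at B3LYP-D3(BJ)/def2-SVP in the gas phase. The separate molecules give a -48.0 kcal/mol reaction energy in electronic energy between the separate, relaxed molecules of the two sides at ωB97M-V/def2-TZVP//B3LYP-D3(BJ)/def2-SVP in the gas phase. The blind forecast of -48.0 kcal/mol for the reaction energy in electronic energy between the separate, relaxed molecules of the two sides at ωB97M-V/def2-TZVP//B3LYP-D3(BJ)/def2-SVP in the gas phase is exactly the calculated value and counts as a hit.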